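Student: In the step `C/[C:8](=[CH:6]\N)[C@H:3](C)[OH:9]>>C/[C:8]([C@@H:6](N)[OH:9])=[CH:3]\C`, what happens at the reacting atoms, and what barrier does it have?

Tutor: Begin with the groups in the reactant. C3 carries the hydroxyl oxygen O9, a methyl group and a hydrogen, and it is a stereocentre. C3 is bonded to C8, which carries a methyl group and is double-bonded to C6. C6 carries an amino group and a hydrogen. The reactant is both an enamine, with the amino group on the double bond, and an allylic alcohol, with the hydroxyl group on the carbon next to that double bond. In this step a carbon-oxygen bond forms, a carbon-oxygen bond breaks, a carbon-carbon single bond becomes a double bond and a carbon-carbon double bond becomes a single bond; the steps of its class, steps that start from one molecule, taken from two public data sets and computed anew, all share this pattern of bonds between the same elements. The class takes in which changing bonds share an atom and leaves out all else in a structure; in size the members go up to 10 non-hydrogen atoms.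

Now the step itself. C3-O9 breaks and C6-O9 forms, in the same step. C8-C6 drops to a single bond and C3-C8 rises to a double bond. C8 stands in both changing carbon-carbon bonds, and O9 stands in both changing carbon-oxygen bonds. At the saddle point C3, C8, C6 and O9 form a ring of four atoms. What is new in the product is the double bond between C3 and C8, with C3 now bearing its methyl group and a hydrogen, and the stereocentre at C6, which now bears the amino group, the hydroxyl oxygen O9 and a hydrogen on one carbon, a hemiaminal carbon.

B3LYP-D3(BJ)/def2-SVP for energies, geometries and harmonic frequencies alike, an ideal gas at 298.15 K and 1 atm; in this class one molecule passes through the saddle point, and barriers count from the minimum at the reactant end of the path. From electronic to Gibbs free energy a barrier adds three changes: zero-point energy, thermal enthalpy, and entropy times minus the temperature. This step's barrier: 57.0 kcal/mol in electronic energy, 54.0 kcal/mol in free energy; the correction is -3.0 kcal/mol. One molecule keeps its translation and nearly all its rotation: the entropy term alone comes to -0.6 kcal/mol. 284 steps counted for the class: a median correction of -2.2 kcal/mol, four in five between -3.3 kcal/mol and -0.7 kcal/mol; this step's correction lies inside that range. To estimate a further step of this class, take 2.2 kcal/mol off its electronic barrier and expect to be within 1.5 kcal/mol, as for at least four in five counted steps. Checked on this step itself: 54.8 kcal/mol from the rule, 54.0 kcal/mol from the calculation, a distance of 0.8 kcal/mol, inside the margin.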